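The two partners are small, and their reacting ends can be read straight from the drawing. In the nitrone `C=CC[N+:4](=[CH2:3])[O-:8]` the dipole runs through C3, N4 and O8. C3 is a bare methylene end, N4 carries the allyl group and the positive formal charge, and O8 carries the negative one. In the alkene `C1CC([CH:5]=[CH2:7])C1` the double bond joins C5 and C7. C5 bears the cyclobutyl ring and one hydrogen, and C7 is a methylene end.

Each end of the dipole must find a partner on the alkene, and there are two ways to pair them. One is drawn as `C=CC[N+:4](=[CH2:3])[O-:8].C1CC([CH:5]=[CH2:7])C1>>C=CC[N:4]1[CH2:3][C@H:5](C2CCC2)[CH2:7][O:8]1`. Here C3-C5 forms and O8-C7 forms, placing the substituted carbon at the carbon end of the dipole and giving `C=CCN1C[C@H](C2CCC2)CO1`. The other is drawn as `C=CC[N+:4](=[CH2:3])[O-:8].C1CC([CH:5]=[CH2:7])C1>>C=CC[N:4]1[CH2:3][CH2:7][C@H:5](C2CCC2)[O:8]1`. Here C3-C7 forms and O8-C5 forms, placing the substituted carbon at oxygen and giving `C=CC[N:4]1[CH2:3][CH2:7][C@H:5](C2CCC2)[O:8]1`, or `C=CC[N:4]1[CH2:3][CH2:7][C@@H:5](C2CCC2)[O:8]1` with the opposite drawn configuration at C5. These are mirror images, and since the partners are achiral, each path with this pairing gives both. On either pairing, C3-N4 and C5-C7 each drop to a single bond. Each pairing comes in an endo and an exo form. That gives four paths from the same two molecules: the endo and the exo substituted carbon at carbon paths, and the endo and the exo substituted carbon at oxygen paths. At each transition state the reacting atoms form a ring of five atoms.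

The forecaster mistook C3 for the more nucleophilic end of the dipole, which in a nitrone is the oxygen, and reasoned that C3 would seek the unsubstituted C7. It expected that O8 would tolerate substitution far better and would take C5. The forecaster judged that both paths with the substituted carbon at oxygen would have barriers below both paths with the substituted carbon at carbon. Within each pair, exo should come below endo. The forecaster argued that no conjugating group would reward endo overlap and that an endo orientation would bring the cyclobutyl ring under the allyl group. The forecaster judged that the endo substituted carbon at carbon path would have the highest barrier of the four.

The level is ωB97M-V/def2-TZVP//B3LYP-D3(BJ)/def2-SVP in the gas phase, the energies are given in electronic energy and a barrier is counted from the separated molecules, unless something else is named. The blind forecast that the barriers would rise in the order the exo substituted carbon at oxygen path, the endo substituted carbon at oxygen path, the exo substituted carbon at carbon path and the endo substituted carbon at carbon path holds as far as the calculation tells them apart: in rising order of the barrier in electronic energy above the separated molecules at ωB97M-V/def2-TZVP//B3LYP-D3(BJ)/def2-SVP in the gas phase: the exo substituted carbon at oxygen path, 10.2 kcal/mol; the endo substituted carbon at oxygen path, 11.5 kcal/mol; the endo substituted carbon at carbon path, 12.7 kcal/mol, and the exo substituted carbon at carbon path, 13.6 kcal/mol, about the same.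

Charges are IAO charges and bond orders are Wiberg bond orders in the IAO basis, at B3LYP-D3(BJ)/def2-SVP. How far have the forming bonds come at each saddle point? The transition state is early in all four paths. For the pair with the substituted carbon at carbon, on average the two forming bonds stand at 39% of their change in bond order at the transition state of the endo substituted carbon at carbon path, and on average the two forming bonds stand at 40% of their change in bond order at the transition state of the exo substituted carbon at carbon path. For the pair with the substituted carbon at oxygen, on average the two forming bonds stand at 37% of their change in bond order at the transition state of the endo substituted carbon at oxygen path, and on average the two forming bonds stand at 36% of their change in bond order at the transition state of the exo substituted carbon at oxygen path. The carbon pair shows a synchronicity of 0.94 at the transition state of the endo substituted carbon at carbon path and a synchronicity of 0.95 at the transition state of the exo substituted carbon at carbon path. The oxygen pair shows a synchronicity of 0.90 at the transition state of the endo substituted carbon at oxygen path and a synchronicity of 0.90 at the transition state of the exo substituted carbon at oxygen path.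

The charges on the two alkene carbons can be set side by side across the regiochemical pairs. The exo oxygen case has C7 with a charge of -0.32 e at the transition state of the exo substituted carbon at oxygen path, beside C5 with a charge of -0.07 e. Its exo carbon counterpart has C5 with a charge of -0.17 e at the transition state of the exo substituted carbon at carbon path, beside C7 with a charge of -0.22 e. The endo oxygen case has C7 with a charge of -0.33 e at the transition state of the endo substituted carbon at oxygen path, beside C5 with a charge of -0.07 e. Its endo carbon counterpart has C5 with a charge of -0.17 e at the transition state of the endo substituted carbon at carbon path, beside C7 with a charge of -0.23 e.

Within the pair in which O8-C5 forms, the exo substituted carbon at oxygen path is favoured over the endo substituted carbon at oxygen path, of the paths computed. In numbers, the barrier in electronic energy above the separated molecules at ωB97M-V/def2-TZVP//B3LYP-D3(BJ)/def2-SVP in the gas phase of the endo substituted carbon at oxygen path lies 1.3 kcal/mol above that of the exo substituted carbon at oxygen path. On the endo side of the carbon pair, the barrier in electronic energy above the separated molecules at ωB97M-V/def2-TZVP//B3LYP-D3(BJ)/def2-SVP in the gas phase of the endo substituted carbon at carbon path lies 2.5 kcal/mol above that of the exo substituted carbon at oxygen path. On its exo side, the barrier in electronic energy above the separated molecules at ωB97M-V/def2-TZVP//B3LYP-D3(BJ)/def2-SVP in the gas phase of the exo substituted carbon at carbon path lies 3.4 kcal/mol above that of the exo substituted carbon at oxygen path. The exo substituted carbon at oxygen path also comes with a barrier on the exo substituted carbon at oxygen path of 5.0 kcal/mol in electronic energy above the separated molecules at B3LYP-D3(BJ)/def2-SVP in the gas phase. Its endo partner shows a barrier on the endo substituted carbon at oxygen path of 5.8 kcal/mol in electronic energy above the separated molecules at B3LYP-D3(BJ)/def2-SVP in the gas phase.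

Turning to the products, in rising order of the reaction energy in electronic energy between the separate, relaxed molecules of the two sides at ωB97M-V/def2-TZVP//B3LYP-D3(BJ)/def2-SVP in the gas phase: the endo substituted carbon at oxygen path, -37.4 kcal/mol, and the exo substituted carbon at oxygen path, -37.4 kcal/mol, about the same; the endo substituted carbon at carbon path, -34.4 kcal/mol, and the exo substituted carbon at carbon path, -34.4 kcal/mol, about the same. Does the reaction energy go along with the barrier here?

Among the four paths, in every pair that differs in both, the lower barrier in electronic energy above the separated molecules at ωB97M-V/def2-TZVP//B3LYP-D3(BJ)/def2-SVP in the gas phase goes with the lower reaction energy between the separate, relaxed molecules of the two sides; in one further pair the barrier differs though the reaction energy does not.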